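`C[O:3][C@:1](C)(O)/[CH:4]=[CH:7]\N`

Bonds to make and break: C7-O3 has to be made and C1-O3 has to be broken in `C[O:3][C@:1](C)(O)/[CH:4]=[CH:7]\N>>C[O:3][C@H:7](N)/[CH:4]=[C:1](\C)O`. A carbon-oxygen bond forms, a carbon-oxygen bond breaks, a carbon-carbon single bond becomes a double bond and a carbon-carbon double bond becomes a single bond: this step and the other members of its class, steps that start from one molecule, taken from two public data sets and computed anew, share this pattern of bonds. The sorting looks at the changing bonds and at which of them share an atom, at nothing beyond in the molecule; the members hold up to 10 non-hydrogen atoms. Reactant first: it is one open chain, neutral as drawn, with no ring in it. C1 is a saturated stereocentre carrying four different things: the methoxy group through O3, a methyl group, a hydroxyl group and the alkene carbon C4. C4 carries one hydrogen and is double-bonded to C7. C7 carries one hydrogen and the amino group, and the alkene is drawn with C1 and the amino group on the same side. The oxygen's old and new carbons are both bonded to C4 and not to each other. At the saddle point the reacting atoms O3, C1, C4 and C7 form a ring of four atoms. C4-C7 drops to a single bond and C1-C4 rises to a double bond. New in the product: C7 is now the saturated stereocentre, bearing the methoxy group, the amino group, one hydrogen and C4, while C1 bears the methyl and hydroxyl groups and sits in the new alkene, drawn with C7 and the methyl group on the same side. Barriers from the minimum at the reactant end of the path, in electronic energy, in the gas phase, on geometries optimised at B3LYP-D3(BJ)/def2-SVP. This step's barrier is 56.1 kcal/mol at B3LYP/def2-SVP and 55.3 kcal/mol at B3LYP-D3(BJ)/def2-SVP: it moves by -0.8 kcal/mol. Among the 302 steps of its class computed alike the median move is -0.4 kcal/mol; between -1.1 kcal/mol and +0.2 kcal/mol lie eight of ten: this step lies inside that span. In the median the class hardly moves, by -0.4 kcal/mol: what matters is the allowance; for a next step of this class computed alike, add the class's median to its barrier at B3LYP/def2-SVP and allow 0.7 kcal/mol either way for the barrier at B3LYP-D3(BJ)/def2-SVP: of the steps counted, eight of ten or more bear that out. With nothing added this step's barriers at B3LYP/def2-SVP and at B3LYP-D3(BJ)/def2-SVP lie 0.8 kcal/mol apart; the class's median added gives a sum of 55.7 kcal/mol, 0.4 kcal/mol away: within the allowance. This step is one of the 302 steps counted.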